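Question: for the step `CC(C)Oc1ccc[c:4](-[c:9]2[n:1][o:8][c:6](=O)[o:3]2)c1>>CC(C)Oc1ccc[c:4]([N:1]=[C:9]=[O:3])c1.O=[C:6]=[O:8]`, which bonds change, and how high is its barrier?

Answer: begin at the carbon that links the two rings. C9 is bonded to C4 of the aryl ring, to N1 and to O3, so the aryl group sits directly on the heterocycle. The aryl ring also bears an isopropoxy group, meta to C4. One ring carbon that carries hydrogen stands between C4 and the carbon bearing that oxygen, and no atom of the isopropoxy group takes part in the change.

The heterocycle is a five-membered ring, built from C9, N1, O8, C6 and O3. Going round it, N1 is bonded to C9 and O8, O8 to N1 and C6, and O3 to C6 and C9. C6 also carries a carbonyl oxygen outside the ring.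

Now the right-hand side. In `CC(C)Oc1ccc[c:4]([N:1]=[C:9]=[O:3])c1`, N1 stands on the aryl ring at C4, and C9 stands between N1 and O3 in an isocyanate group. In `O=[C:6]=[O:8]`, C6 stands between O8 and its carbonyl oxygen. One bond forms and three break. C4-N1 forms and C4-C9 breaks, so the aryl group passes from carbon to nitrogen. N1-O8 breaks and C6-O3 breaks, so the ring opens at two places and gives up C6 with both its oxygens as carbon dioxide. What remains to be answered is the height of the barrier for this step.

Energies are electronic, at B3LYP-D3(BJ)/def2-SVP; the barrier is counted from the minimum at the reactant end of the path; each number in a solvent rests on single points at the gas-phase geometries and is set against the gas phase; 0.5 kcal/mol or less counts as about the same.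

For this rearrangement the calculation finds a barrier of 41.9 kcal/mol in the gas phase.

In the conductor-like model acetonitrile lowers the barrier by 0.6 kcal/mol and toluene lowers it by 0.4 kcal/mol: the second counts as about the same as in the gas phase.

In SMD acetonitrile lowers the barrier by 0.7 kcal/mol and toluene lowers it by 0.3 kcal/mol: the second counts as about the same as in the gas phase.

The conductor-like model and SMD lie within 0.5 kcal/mol of each other in the barrier, for each solvent.

By charge is meant the IAO charge.

The labelled atoms are C4 of the aryl ring and the five ring atoms C9, N1, O8, C6 and O3: at them C4-N1 forms, C4-C9 breaks, N1-O8 breaks, C6-O3 breaks, C9-O3 rises to a double bond and O8-C6 rises to a double bond.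

Signs aside, the labelled atoms bear 0.38 e more charge at the transition state than at the reactant end of the path.

Take 100 steps computed alike whose labelled atoms bear over 0.10 e more charge, signs aside, at the transition state: acetonitrile in the conductor-like model lowers the barrier in 62 of them, leaves it about the same in 21 and raises it in 17; this step is among the 62 with the lower barrier; in SMD acetonitrile lowers this step's barrier.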